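What does this step do, `[CH:7]#[N+:4][S-:1].CC(C)N(C)[C:2]#[N:9]>>CC(C)N(C)[c:2]1[s:1][n:4][cH:7][n:9]1`, and which bonds change in it?

Start with the groups on the reacting atoms. In `[CH:7]#[N+:4][S-:1]` the carbon C7 bears one hydrogen and is joined by a triple bond to N4. N4 carries the formal positive charge and holds S1, a terminal sulfur with the formal negative charge. In `CC(C)N(C)[C:2]#[N:9]` the nitrile carbon C2 bears an amine nitrogen, and that nitrogen carries a methyl group and an isopropyl group. N9, at the other end of the triple bond, bears only C2.

As drawn, from left to right, this step is a 1,3-dipolar cycloaddition of a nitrile sulfide to a nitrile.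

Now follow the labels across the arrow. C7 and S1 are the two ends of the chain in the sulfur-bearing molecule, with N4 between them. C2 and N9 are the two atoms of the nitrile. The ends of the chain pair with these two atoms in one particular way: C7-N9 forms, and S1-C2 forms. That pairing places the sulfur on the carbon with the amine nitrogen, and it places the hydrogen-bearing carbon on the nitrile nitrogen. C7-N4 and N9-C2 stand as triple bonds in the reactants and as ring bonds in the product.

What is new in `CC(C)N(C)[c:2]1[s:1][n:4][cH:7][n:9]1` is a five-membered ring, running S1, N4, C7, N9, C2 and back to S1, with the formal charges gone. C2 now bears S1, N9 and the amine nitrogen, and C7 bears N4, N9 and its hydrogen.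

Electronic energies in the gas phase, barriers from the separated molecules; both levels on geometries from B3LYP-D3(BJ)/def2-SVP. This step's barrier is 2.0 kcal/mol at B3LYP-D3(BJ)/def2-SVP and 6.5 kcal/mol at ωB97M-V/def2-TZVP: it moves by +4.5 kcal/mol. Among the 32 steps of its class computed alike the median move is +3.6 kcal/mol; between +2.9 kcal/mol and +4.1 kcal/mol lie eight of ten: this step lies over the upper end of that span. A next step of this class computed alike: its barrier at B3LYP-D3(BJ)/def2-SVP plus the class's median, give or take 0.7 kcal/mol, is what to expect at ωB97M-V/def2-TZVP: it held in eight of ten or more of these steps. For this step the sum is 5.6 kcal/mol and the barrier at ωB97M-V/def2-TZVP 6.5 kcal/mol: 0.9 kcal/mol apart, outside the allowance; with nothing added the two barriers lie 4.5 kcal/mol apart; this step is one of the 32 steps counted.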